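`F/[CH:4]=[CH:3]/[CH:6]=[CH:5]/CCC/[CH:9]=[CH:8]/F`

In the reactant, C4 bears a fluorine atom and C8 bears the second one, so both fluorines sit on the pair of carbons that become bonded to each other. C5 and C9 carry no fluorine: each is attached to one end of a chain of three methylene groups, which links the two reacting double-bond systems. The step as drawn is `F/[CH:4]=[CH:3]/[CH:6]=[CH:5]/CCC/[CH:9]=[CH:8]/F>>F[C@@H:4]1[CH:3]=[CH:6][C@@H:5]2CCC[C@H:9]2[C@@H:8]1F`. As drawn, from left to right, this step is an intramolecular Diels-Alder reaction. Two bonds form, C4-C8 and C5-C9. C3-C6 rises to a double bond, while C4-C3, C6-C5 and C8-C9 each drops to a single bond. The product holds a six-membered ring fused to a five-membered ring.

From these structures one would expect a barrier above that of a plain diene and a plain alkene. The forecaster reasoned that a trans ring fusion would stretch the tether and cost energy. The forecaster judged the double bond between C8 and C9 a sluggish partner, and it expected little push from the fluorine on C4. The two new bonds should differ in pace. The forecaster argued, mistakenly, that carbons bearing fluorine would resist pyramidalising (fluorine in fact favours pyramidalisation), and concluded from this that C4-C8 should change only after C5-C9. The short tether should pull C5 and C9 together. The forecaster reasoned that with neither strong donor nor strong acceptor nothing would call for an intermediate, and it concluded that the path should run in one stage. The transition state should be central.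

In what follows, energies are given in electronic energy at B3LYP-D3(BJ)/def2-SVP in the gas phase and a barrier is counted from the minimum at the reactant end of the path, unless something else is named. Likewise, bond orders are Wiberg bond orders in the IAO basis. Along the path the atoms to watch are C4 and C8, then C5 and C9. Once 4% of the stretch of the path in which the bonds change lies behind, the electronic energy at B3LYP-D3(BJ)/def2-SVP in the gas phase has come to 15.6 kcal/mol above the minimum at the reactant end of the path; C4-C8 measures 2.64 Å (bond order 0.06), C5-C9 measures 2.58 Å (0.06).

Where does the transition state lie? The transition state lies at 43% of the stretch of the path in which the bonds change. As to that position, the blind forecast that the transition state would be central does not hold: early or late is judged here by the bond orders: on average the two forming bonds have come 35% of their way at the transition state (early under 40%, late over 60%), which makes it early; the place on the way, in per cent of the stretch, is a second measure. The climb to the saddle comes out as a 28.0 kcal/mol barrier at ωB97M-V/def2-TZVP//B3LYP-D3(BJ)/def2-SVP in the gas phase, in electronic energy, above the minimum at the reactant end of the path. The path itself carries a 24.8 kcal/mol barrier at B3LYP-D3(BJ)/def2-SVP in the gas phase, in electronic energy, above the minimum at the reactant end of the path. The blind forecast of 27.0 kcal/mol for the barrier in electronic energy above the minimum at the reactant end of the path at B3LYP-D3(BJ)/def2-SVP in the gas phase came out 2.2 kcal/mol too high.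

Do C4-C8 and C5-C9 change together or one after the other? C4-C8 is half changed at 53% of the stretch of the path in which the bonds change, and C5-C9 is half changed at 53% of that stretch. C4-C8 and C5-C9 are about equally far along at the transition state. Concerning the sequence, the blind forecast that C5-C9 would change before C4-C8 along the path stays open: the calculation does not settle it. The forecast that the path would run in one stage holds: the path has a single stage.

The same two bonds, C4-C8 and C5-C9, are the ones to look at again on the far side of the saddle. Once 75% of the stretch of the path in which the bonds change lies behind, the electronic energy at B3LYP-D3(BJ)/def2-SVP in the gas phase has come to 7.6 kcal/mol above the minimum at the reactant end of the path; C4-C8 measures 1.91 Å (bond order 0.76), C5-C9 measures 1.92 Å (0.76). From the point at 75% of that stretch the energy has 36.3 kcal/mol yet to fall to the minimum at the product end of the path. The step as a whole carries a reaction energy of -28.7 kcal/mol at B3LYP-D3(BJ)/def2-SVP in the gas phase, in electronic energy, between the minima at the two ends of the path.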